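The forecaster could see the two drawn structures, the list of bonds that change, and the kind of calculation that was asked for; no energy, no distance and no charge from that calculation was in view. The reactant `Cc1[cH:4][n:6]c(N)o1` is a five-membered ring that holds one oxygen and one nitrogen, with a methyl group on the carbon next to C4 and an amino group on the carbon between N6 and the oxygen. C4 and N6 are direct neighbours in the ring, and C4 carries H4. In the product `Cc1[c-:4][nH:6]c(N)[o+]1` the hydrogen stands on N6, C4 is drawn with a formal negative charge, and the ring oxygen is drawn with a formal positive charge. The labelled reaction is `Cc1oc(N)[n:6][cH:4]1>>Cc1[o+]c(N)[nH:6][c-:4]1`. C4-H4 breaks and N6-H4 forms, and no bond of the ring itself is opened. H4, C4 and N6 make up a ring of three atoms at the transition state.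

From these structures the forecaster reasoned that a hydrogen bridging two neighbouring ring atoms would overlap poorly with both ends at once. It reasoned further that the bond to be given up should be a strong one, since it stands on a ring carbon of an aromatic heterocycle. The amino group was expected to steady the positive character that would develop as N6 takes up the hydrogen. The methyl group was thought to offer the developing carbanion only a weak inductive effect. The forecaster concluded that such help would leave the shift costly. The forecaster judged that the charge-separated product should lie high above the reactant, and it reasoned that the way back should be easier than the way forward. The forecaster inferred that the transition state should look like the product. The forecaster pictured the bond from carbon to hydrogen as stretched, and it expected the bond from nitrogen to hydrogen to be close to its final length and somewhat the shorter of the two.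

The geometry comes before any energy. The calculation starts from a C4-H4 distance of 1.09 Å at the reactant end of the path and ends with an N6-H4 distance of 1.01 Å at the product end of the path. Between these, the saddle point shows lengths of 1.16 Å for N6-H4 and 1.38 Å for C4-H4 at the transition state. For the electronic description, bond orders are Wiberg bond orders in the IAO basis and charges are IAO charges, at B3LYP-D3(BJ)/def2-SVP. The calculation gives N6-H4 with a bond order of 0.50 at the transition state and C4-H4 with a bond order of 0.36. On the average progress, the two forming and breaking bonds have made 59% of their change in bond order on average, and along the path the bonds change in one stage. The charges tell where the electrons sit while the hydrogen is in transit. The carbon goes from a charge of -0.10 e on C4 at the reactant end of the path to a charge of -0.33 e on C4 at the transition state. The migrating hydrogen goes from a charge of 0.15 e on H4 at the reactant end of the path to a charge of 0.32 e on H4 at the transition state. The nitrogen carries a charge of -0.39 e on N6 at the reactant end of the path and a charge of -0.40 e on N6 at the transition state.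

The cost of the shift is the next question, and for it energies are given in electronic energy at ωB97M-V/def2-TZVP//B3LYP-D3(BJ)/def2-SVP in the gas phase, unless something else is named, and a barrier is counted from the minimum at the reactant end of the path. The calculation gives an 88.1 kcal/mol barrier in electronic energy above the minimum at the reactant end of the path at ωB97M-V/def2-TZVP//B3LYP-D3(BJ)/def2-SVP in the gas phase. For the step as a whole it gives a reaction energy of 48.2 kcal/mol in electronic energy between the minima at the two ends of the path at ωB97M-V/def2-TZVP//B3LYP-D3(BJ)/def2-SVP in the gas phase. Across the three functionals, the same saddle point gives a barrier in electronic energy above the minimum at the reactant end of the path in the gas phase of 88.7 kcal/mol at B3LYP-D3(BJ)/def2-SVP, 88.9 kcal/mol at M06-2X/def2-TZVP and 88.1 kcal/mol at ωB97M-V/def2-TZVP.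

The guesses can now be taken one by one. On the height of the saddle point, the blind forecast of 72.0 kcal/mol for the barrier in electronic energy above the minimum at the reactant end of the path at ωB97M-V/def2-TZVP//B3LYP-D3(BJ)/def2-SVP in the gas phase came out 16.1 kcal/mol too low. On the bond being made, the blind forecast of 1.32 Å for N6-H4 at the transition state came out 0.16 Å too long. On the bond being given up, the forecast of 1.40 Å for C4-H4 came out 0.02 Å too long, which counts as a hit. On the place of the saddle point along the path, the blind forecast that the transition state would be late does not hold: the saddle point is central.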